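`Br[C:2]#[N+:9][O-:5].CN(C)[C:3]#[N:1]`

Which of C2-N1, O5-C3, C2-N9 and N1-C3 have to be made, and which drop to a double bond, in `Br[C:2]#[N+:9][O-:5].CN(C)[C:3]#[N:1]>>CN(C)[c:3]1[o:5][n:9][c:2](Br)[n:1]1`?

The step drawn here, read from left to right, is a 1,3-dipolar cycloaddition of a nitrile oxide to a nitrile.

What is the molecule on the left? It is bromonitrile oxide, `Br[C:2]#[N+:9][O-:5]`. C2 carries the bromine atom and is joined to N9 by a triple bond. N9 bears the formal positive charge and a single bond to O5, and O5 bears the formal negative charge and nothing else.

What is its partner? It is dimethylcyanamide, `CN(C)[C:3]#[N:1]`. C3 carries the dimethylamino group through that group's nitrogen atom and is joined to N1 by a triple bond. N1 has no further substituent.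

Which atoms have to meet? The carbon end of the nitrile oxide meets the nitrogen end of the nitrile, and C2-N1 forms. The oxygen end meets the carbon that bears the dimethylamino group, and O5-C3 forms. These are the two new bonds.

What becomes of the old bonds? C2-N9 drops to a double bond in the structure written with localised bonds. N1-C3 drops to a double bond in that structure as well. N9-O5 is drawn as a single bond on both sides of the arrow.

How are the reacting atoms arranged at the saddle point? C2, N9, O5, C3 and N1 form a ring of five atoms there.

What is new in the product, `CN(C)[c:3]1[o:5][n:9][c:2](Br)[n:1]1`? A closed five-membered ring now holds O5 and N9 side by side, C2 bears the bromine atom, C3 bears the dimethylamino group, and the formal charges are gone.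

Both barriers count from the separated molecules, at B3LYP-D3(BJ)/def2-SVP in the gas phase, with geometries and harmonic frequencies of that level; in this class two molecules meet at the saddle point. Zero-point energy is what a molecule's vibrations keep at absolute zero; a barrier takes in its change from starting point to saddle point. In electronic energy 7.5 kcal/mol, with zero-point energy 8.1 kcal/mol: this reaction's correction comes to +0.6 kcal/mol. In the 56 reactions counted for this class the median correction is +0.7 kcal/mol, four in five from +0.4 kcal/mol to +1.2 kcal/mol. What to try on a further reaction of the class: add 0.7 kcal/mol, allow a margin of 0.5 kcal/mol; at least four cases in five stayed inside that. Here: 7.5 kcal/mol plus 0.7 kcal/mol makes 8.2 kcal/mol, against 8.1 kcal/mol computed: 0.1 kcal/mol apart, inside the margin.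

How often such an estimate holds was counted on some computed cases of the class; for further cases it may hold less often.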